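Student: Here is the reaction, `CN(C)C(=O)[C:5](C)=[CH2:9].FC(F)(F)[C:10](=[O:6])[O:7][OH:1]>>CN(C)C(=O)[C@:5]1(C)[CH2:9][O:1]1.FC(F)(F)[C:10]([OH:6])=[O:7]`. How high is its barrier, and what does its transition state look like?

Tutor: The forecaster's first thought on seeing these structures was that the terminal oxygen O1 would pass to C5 and C9 at once. The forecaster expected H1 to move from O1 to O6 in that same cyclic event, so that the neutral acid would leave directly. Next came the two substituents. The forecaster reasoned that the amide carbonyl would pull electron density from the double bond and make the alkene a poor nucleophile. The forecaster argued that the trifluoromethyl group would make the peracid strongly electrophilic and would lower the barrier. The forecaster concluded that the two effects should partly cancel, and that its figure for the barrier should come from that balance. The forecaster reasoned that the hydrogen shift would trail the oxygen transfer. The forecaster expected H1 to stay essentially bonded to O1 with slight stretching, and it expected the distance from H1 to O6 to stay long. The forecaster judged that an electron-poor alkene should give a central transition state.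

Now let us go through the step with the calculation beside us. As drawn, from left to right, this step is an epoxidation of an alkene by a peracid (the Prilezhaev reaction). Partner A is `[CH2:9]=[C:5](C)C(=O)N(C)C`, which bears C5 and C9, and partner B is `[O:6]=[C:10]([O:7][OH:1])C(F)(F)F`, which bears O1, O6, O7, H1 and C10. Read the drawing with care. C5 carries a methyl group and the dimethylamide group, and its double bond runs to the methylene end C9. In the other molecule C10 carries the trifluoromethyl group, O6 and O7, and the chain continues from O7 to O1 and on to H1. Three bonds form: C9-O1, C5-O1 and H1-O6. Two break: O1-H1 and O1-O7. The drawn product carries a three-membered ring.

The level is ωB97X-D/def2-TZVP//B3LYP-D3(BJ)/def2-SVP in the gas phase, the energies are given in electronic energy with zero-point energy and a barrier is counted from the separated molecules, unless something else is named. Start with the orbitals of the two molecules apart. The gap from the HOMO of partner B to the LUMO of partner A at B3LYP-D3(BJ)/def2-SVP, 8.2 eV, is larger than the gap from the HOMO of partner A to the LUMO of partner B at B3LYP-D3(BJ)/def2-SVP, 4.9 eV. Next comes the price of the shapes at the saddle point. The electronic distortion energy of partner B at B3LYP-D3(BJ)/def2-SVP in the gas phase, 20.1 kcal/mol, is larger than that of partner A, 3.9 kcal/mol. The 3.9 kcal/mol of electronic energy to distort partner A, the 20.1 kcal/mol of electronic energy to distort partner B and the electronic interaction energy of -18.9 kcal/mol between them add up to the barrier of 5.1 kcal/mol in electronic energy above the separated molecules at B3LYP-D3(BJ)/def2-SVP in the gas phase. Over the whole step the calculation has a reaction energy of -53.3 kcal/mol at ωB97X-D/def2-TZVP//B3LYP-D3(BJ)/def2-SVP in the gas phase, in electronic energy with zero-point energy, between the separate, relaxed molecules of the two sides. How high is the climb across the methods? The barrier in electronic energy with zero-point energy above the separated molecules in the gas phase, always with the saddle point and the minima on both sides as optimised at B3LYP-D3(BJ)/def2-SVP, comes to 5.1 kcal/mol at B3LYP-D3(BJ)/def2-SVP, 9.7 kcal/mol at B3LYP/6-31G(d), 20.6 kcal/mol at M06-2X/def2-TZVP, 16.8 kcal/mol at ωB97M-V/def2-TZVP and 16.7 kcal/mol at ωB97X-D/def2-TZVP. The blind forecast of 16.0 kcal/mol for the barrier in electronic energy with zero-point energy above the separated molecules at ωB97X-D/def2-TZVP//B3LYP-D3(BJ)/def2-SVP in the gas phase came out 0.7 kcal/mol too low, which counts as a hit.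

Let us turn to the geometry. The saddle point has a single imaginary frequency of 369i cm-1, and the path runs in one stage. H1 starts out on O1, with O1-H1 at 0.99 Å at the reactant end of the path, and the saddle point shows O1-H1 at 0.99 Å at the transition state. The forecast of 1.02 Å for O1-H1 came out 0.03 Å too long, which counts as a hit. The new bond from H1 to O6 ends with H1-O6 at 1.00 Å at the product end of the path, and the saddle point shows H1-O6 at 1.77 Å at the transition state. The forecast of 1.60 Å for H1-O6 came out 0.17 Å too short. Around the transferred oxygen, C9-O1 at the transition state, 2.12 Å, is shorter than C5-O1, 2.31 Å. The bond that breaks there shows O1-O7 at 1.43 Å at the reactant end of the path and O1-O7 at 1.77 Å at the transition state.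

What remains is the look of the transition state. Bond orders are Wiberg bond orders in the IAO basis and charges are IAO charges, at B3LYP-D3(BJ)/def2-SVP. Partner A has given up 0.31 e of charge at the transition state, and partner B has taken up 0.31 e of charge at the transition state. Between the oxygen and its neighbours, the bond order of O1-O7 at the transition state, 0.57, is smaller than that of O1-H1, 0.76. How far has each bond come? O1-O7 has covered 41% of the way to its product bond order at the transition state, and C9-O1 has covered 29% of the way to its product bond order. C5-O1 has covered 19% of the way to its product bond order, and H1-O6 has covered 9% of the way to its product bond order. O1-H1 has covered 3% of the way to its product bond order. For the sequence, along the path O1-H1 lags behind O1-O7, and along the path H1-O6 and O1-H1 change together. The several forming and breaking bonds have made 20% of their change in bond order on average at the transition state. The blind forecast that the transition state would be central does not hold: the saddle point is early.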